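The first thought of a forecaster shown `CC(=O)[N-:4]/[N+:6](C)=[N:5]/C.c1cc([C:8]#[CH:9])co1>>CC(=O)[N:4]1[N:6](C)[N:5](C)[CH:9]=[C:8]1c1ccoc1` would be that the two ends of the nitrogen chain are unequal. As drawn, from left to right, this step is a 1,3-dipolar cycloaddition of an azimine to an alkyne. Partner A is `C/[N:5]=[N+:6](\C)[N-:4]C(C)=O`, which bears N4, N5 and N6, and partner B is `[CH:9]#[C:8]c1ccoc1`, which bears C8 and C9.

In partner A the chain runs from N4 through N6 to N5. N4 bears the acetyl group, while N6 and N5 each bear a methyl group. In partner B the furan ring stands on C8, and C9 is the terminal carbon with its hydrogen. N5-C9 and N4-C8 are the two bonds that form, and they join both ends of the chain to the alkyne carbons.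

The forecaster reasoned that the acetyl group would draw the lone pair of N4 into the carbonyl and would leave N4 the poorer nucleophile of the two ends. N5, with only a methyl group, was expected to be the richer in electrons and the stronger nucleophile. The forecaster judged that C9 would have the larger coefficient in the empty orbital and would be the easier carbon to reach, while C8 would be harder to reach with the furan ring on it. The forecaster inferred that the filled orbital of partner A would donate into partner B, with N5 reaching toward C9. N5-C9 was expected to be the clearly shorter forming bond at the transition state. N4-C8 was expected to trail it because of the deactivated N4 and the substituted C8.

The forecaster thought azimines fairly reactive dipoles and judged that the acyl group would temper that reactivity. It reasoned that the linear alkyne would have to bend on the way to the ring, which would add to the cost. The forecaster inferred a definite barrier height from these opposing influences. The forecaster pictured the transition state as central, neither clearly early nor clearly late.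

How long are the two forming bonds at the saddle point? The optimised structure has N5-C9 at 1.96 Å at the transition state. The forecast of 2.15 Å for N5-C9 is 0.19 Å longer than the calculated value. The other forming bond comes in with N4-C8 at 2.44 Å. The forecast of 2.38 Å for N4-C8 is 0.06 Å shorter than the calculated value and counts as a hit. At the close of the path the same two bonds stand as N5-C9 at 1.38 Å at the product end of the path and N4-C8 at 1.45 Å. The path runs in one stage.

Bond orders are Wiberg bond orders in the IAO basis and charges are IAO charges, at B3LYP-D3(BJ)/def2-SVP. How far have the bonds come at the saddle point? The two new bonds show a bond order of 0.43 for N5-C9 at the transition state and a bond order of 0.19 for N4-C8. Inside the partners the calculation has a bond order of 1.33 for N5-N6 and a bond order of 2.41 for C9-C8. N5-C9 stands at 37% of its change in bond order, and N4-C8 stands at 20% of its change in bond order. On average the two forming bonds stand at 28% of their change in bond order, and the structure has a synchronicity of 0.69 at the transition state. The blind forecast that the transition state would be central does not hold: the saddle point is early.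

The energies remain. Barriers are counted from the complex of the two partners; unless something else is named they are given in electronic energy, in the gas phase, at ωB97M-V/def2-TZVP//B3LYP-D3(BJ)/def2-SVP. The step as a whole carries a reaction energy of -46.1 kcal/mol in electronic energy between the minima at the two ends of the path at ωB97M-V/def2-TZVP//B3LYP-D3(BJ)/def2-SVP in the gas phase. What does it cost to bring each partner into the shape of the saddle point? For the three-nitrogen chain the calculation assigns 7.1 kcal/mol of electronic energy to distort partner A into its transition-state shape at B3LYP-D3(BJ)/def2-SVP in the gas phase. The alkyne asks for 10.1 kcal/mol of electronic energy to distort partner B into its transition-state shape at B3LYP-D3(BJ)/def2-SVP in the gas phase. Against these two costs stands an electronic interaction energy of -9.6 kcal/mol between the two distorted partners at the transition state at B3LYP-D3(BJ)/def2-SVP in the gas phase. The 7.1 kcal/mol of electronic energy to distort partner A, the 10.1 kcal/mol of electronic energy to distort partner B and the electronic interaction energy of -9.6 kcal/mol between them add up to the barrier of 7.6 kcal/mol in electronic energy above the separated molecules at B3LYP-D3(BJ)/def2-SVP in the gas phase. How high is the climb from the complex? The calculation arrives at a barrier in electronic energy above the complex of the two partners at ωB97M-V/def2-TZVP//B3LYP-D3(BJ)/def2-SVP in the gas phase that comes to 23.3 kcal/mol. The blind forecast of 19.0 kcal/mol for the barrier in electronic energy above the complex of the two partners at ωB97M-V/def2-TZVP//B3LYP-D3(BJ)/def2-SVP in the gas phase lies 4.3 kcal/mol under the calculated value.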